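`C[C@@H]1[C:1](=[O:5])[CH2:4][NH:8]1`

Notes to self on the hydrogen shift in the four-membered ring ketone. Bonds that change as drawn: C4-H4 breaks and C1-H4 forms. That is the whole list of bonds made and broken as drawn. The full labelled reaction is `C[C@@H]1[C:1](=[O:5])[CH2:4][NH:8]1>>C[C@@H]1[C@H:1]([O-:5])[CH+:4][NH:8]1`.

Reading the structures. The reactant `C[C@@H]1[C:1](=[O:5])[CH2:4][NH:8]1` has a four-membered ring holding the carbonyl carbon C1, the methylene carbon C4, the nitrogen N8 and the carbon that carries the methyl group. C1 and C4 are direct neighbours in that ring. H4 starts on C4 and ends on C1, so it moves from one carbon to the adjacent one. In the product `C[C@@H]1[C@H:1]([O-:5])[CH+:4][NH:8]1` the oxygen O5 is drawn with a negative formal charge and C4 with a positive one, and C4 still sits next to N8. C1-O5 drops to a single bond in the drawing. At the saddle point the reacting atoms C1, C4 and H4 form a ring of three atoms.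

Questions before any energies. How high is the climb for moving H4 across? How far above the reactant does the charge-separated product lie? And how does the barrier move when the level changes while the geometries stay as optimised?

Convention for these notes: energies are given in electronic energy at B3LYP-D3(BJ)/def2-SVP in the gas phase, unless something else is named, and a barrier is counted from the minimum at the reactant end of the path.

At the geometry's own level the calculation gives a 51.6 kcal/mol barrier in electronic energy above the minimum at the reactant end of the path at B3LYP-D3(BJ)/def2-SVP in the gas phase. For the product end it gives a reaction energy of 50.9 kcal/mol in electronic energy between the minima at the two ends of the path at B3LYP-D3(BJ)/def2-SVP in the gas phase.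

Now the dispersion term, same functional and same basis set. The calculation gives a 51.8 kcal/mol barrier in electronic energy above the minimum at the reactant end of the path at B3LYP/def2-SVP//B3LYP-D3(BJ)/def2-SVP in the gas phase. On that point, at B3LYP-D3(BJ)/def2-SVP, in electronic energy, the D3(BJ) dispersion term moves the barrier, counted from the minimum at the reactant end of the path, by 0.1 kcal/mol, which counts as about the same.

Next functional, with the triple-zeta basis set, as a single point on each of the optimised geometries. The calculation gives a 54.3 kcal/mol barrier in electronic energy above the minimum at the reactant end of the path at M06-2X/def2-TZVP//B3LYP-D3(BJ)/def2-SVP in the gas phase. Against the starting level, going from B3LYP-D3(BJ)/def2-SVP to M06-2X/def2-TZVP//B3LYP-D3(BJ)/def2-SVP, in electronic energy in the gas phase, raises the barrier, counted from the minimum at the reactant end of the path, by 2.7 kcal/mol. The product end comes out as a reaction energy of 51.6 kcal/mol in electronic energy between the minima at the two ends of the path at M06-2X/def2-TZVP//B3LYP-D3(BJ)/def2-SVP in the gas phase.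

Last functional, same basis set as the previous one. The calculation gives a 54.8 kcal/mol barrier in electronic energy above the minimum at the reactant end of the path at ωB97M-V/def2-TZVP//B3LYP-D3(BJ)/def2-SVP in the gas phase. The product end here comes out as a reaction energy of 52.6 kcal/mol in electronic energy between the minima at the two ends of the path at ωB97M-V/def2-TZVP//B3LYP-D3(BJ)/def2-SVP in the gas phase. Against the starting level, going from B3LYP-D3(BJ)/def2-SVP to ωB97M-V/def2-TZVP//B3LYP-D3(BJ)/def2-SVP, in electronic energy in the gas phase, raises the barrier, counted from the minimum at the reactant end of the path, by 3.1 kcal/mol.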